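Trust nothing but the drawing to begin with: `COC[C:9]#[C:5][CH2:1][B:8]1OCCO1.C[CH:7]=[O:6]>>COC[C:9](=[C:5]=[CH2:1])[C@H:7](C)[O:6][B:8]1OCCO1`. C1 is a methylene carbon with B8 on one side and C5 on the other. C5 is joined to C9 by a triple bond, and C9 carries a methoxymethyl group. B8 bears two oxygens, tied to each other by a two-carbon bridge. In the partner, C7 carries a methyl group and a hydrogen, and O6 stands on C7 by a double bond.

The step drawn here, read from left to right, is a propargylboration of an aldehyde, in which the far end of the triple bond takes the carbonyl carbon over a ring of six.

Count what the drawing demands. C9-C7 and B8-O6 form, and C1-B8 breaks. C5-C1 rises to a double bond and O6-C7 drops to a single bond. C9-C5 is drawn triple on the left and double on the right, and C5 ends up between two double bonds. That much is bookkeeping; how the atoms move and what the move costs are for the calculation to tell.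

Here the level is B3LYP-D3(BJ)/def2-SVP in the gas phase, energies are told in electronic energy and a barrier is measured from the complex of the two partners, save where something else is named. Throughout, by bond order is meant the Wiberg bond order in the IAO basis.

How close do B8 and O6 stand on the way up, and how far is C9 from C7? The point at 25% of the stretch of the path in which the bonds change has an electronic energy at B3LYP-D3(BJ)/def2-SVP in the gas phase of 5.0 kcal/mol above the complex of the two partners, with 2.94 Å for C9-C7 (bond order 0.03), 1.75 Å for B8-O6 (0.46), 1.63 Å for C1-B8 (0.85).

Next, the saddle point: where does the transition state lie? The transition state comes at 66% of the stretch of the path in which the bonds change. A place on the way is one measure; what do the bond changes themselves say? Judged by how far the bond changes have come at the transition state, 44% on average (under 40% early, over 60% late), the transition state is central; the per cent of the stretch says where it lies on the way, which is another measure.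

And how high is that transition state? The calculation puts the climb at a barrier of 12.0 kcal/mol at B3LYP-D3(BJ)/def2-SVP in the gas phase, in electronic energy, above the complex of the two partners. Beside it stands a barrier of 14.1 kcal/mol at ωB97M-V/def2-TZVP//B3LYP-D3(BJ)/def2-SVP in the gas phase, in electronic energy, above the complex of the two partners.

Do C9-C7 and C1-B8 move one after the other, or as a pair? Along the path C9-C7 and C1-B8 change together. How do the same two bonds stand against each other at the transition state? At the transition state, C9-C7 and C1-B8 are about equally far along.

And B8, which gains O6 and gives up C1: which of its two bonds moves ahead? Along the path B8-O6 changes before C1-B8. Does that gap still show at the transition state? At the transition state, C1-B8 is less advanced than B8-O6.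

Does C1-B8 really let go on the far side of the transition state, and what of C9-C7 and B8-O6 there? The point at 98% of the stretch of the path in which the bonds change has an electronic energy at B3LYP-D3(BJ)/def2-SVP in the gas phase of 15.8 kcal/mol below the complex of the two partners, with 1.56 Å for C9-C7 (bond order 0.92), 1.36 Å for B8-O6 (1.10), 2.38 Å for C1-B8 (0.10).

From the point at 98% of that stretch the energy has 16.6 kcal/mol yet to fall to the minimum at the product end of the path. The step carries a -32.4 kcal/mol reaction energy at B3LYP-D3(BJ)/def2-SVP in the gas phase, in electronic energy, between the minima at the two ends of the path.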